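The starting structure `C[c:9]1[c:2](O)o[cH:1][c:7]1O` is a five-membered ring of four carbons and one oxygen. C1 and C2 are the two carbons joined to the ring oxygen. C1 carries a hydrogen, C2 a hydroxyl group. C7, the neighbour of C1, carries the second hydroxyl group, and C9, the neighbour of C2, carries the methyl group. Every ring carbon but C1 thus bears a substituent, and the two carbons that will react with each other are already linked through the oxygen between them.

Both paths start here and make the same change, written out for path 2 as `C[c:9]1[c:2](O)o[cH:1][c:7]1O>>C[C:9]1=[C:7](O)[CH:1]2O[C:2]21O`. C2-C1 forms across the ring. With the oxygen that bridges these two atoms, the new bond closes a ring of three atoms. On the other side it closes a ring of four carbons, C9, C7, C1 and C2. In the drawn product the double bond of that ring lies between C7 and C9, and the hydroxyl and methyl groups stay where they were. The fork is one of naming. Path 2 leads to `C[C:9]1=[C:7](O)[CH:1]2O[C:2]12O`, written without descriptors at the two bridgehead carbons. Path 1 leads to `C[C:9]1=[C:7](O)[C@H:1]2O[C@@:2]12O`, in which C1 and C2 each carry a descriptor. The two paths are one and the same reaction, which gives both enantiomers, and any gap between their numbers comes only from the shapes of the structures computed, not from the hand or stereo mark drawn.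

From the structures one would expect a costly closure on either path. The forecaster reasoned that a flat ring would be given up while two small rings would be made at once. The forecaster argued that the two bridgehead carbons of such a bicycle could only be joined in one relative way, so that no choice between diastereomers should exist. In the forecaster's view the descriptors of path 1 would merely fix one mirror image of the product that path 2 would leave open. Mirror-image transition states should have identical energies. It reasoned that any remaining gap could come only from a different rotamer of a hydroxyl group at the saddle point or at the reactant minimum. The forecaster would pick neither side.

How does the calculation place the two saddle points? In each the joining carbons C1 and C2 form a ring of three atoms with the spectator oxygen between them, while the changing bonds make the larger ring of C9, C7, C1 and C2, and the transition state is early in both paths. For the distribution of charge, the charges are IAO charges and the bond orders are of Wiberg's kind, in the IAO basis, at B3LYP-D3(BJ)/def2-SVP. At the two atoms that join, the two paths are about the same in the charge on C2 and the charge on C1, all at the transition state.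

The heights come next, and what follows is electronic energy at ωB97M-V/def2-TZVP on geometries from B3LYP-D3(BJ)/def2-SVP in the gas phase wherever nothing else is named, with each barrier counted from the minimum at the reactant end of the path. On the geometries' own footing the calculation gives a barrier of 83.6 kcal/mol in electronic energy above the minimum at the reactant end of the path at B3LYP-D3(BJ)/def2-SVP in the gas phase on path 2. Its counterpart is a barrier of 83.6 kcal/mol in electronic energy above the minimum at the reactant end of the path at B3LYP-D3(BJ)/def2-SVP in the gas phase on path 1. On the question of which barrier stands where: the blind forecast that the two barriers would come out about the same holds: the barrier in electronic energy above the minimum at the reactant end of the path at ωB97M-V/def2-TZVP//B3LYP-D3(BJ)/def2-SVP in the gas phase on path 1, 81.0 kcal/mol, and that on path 2, 81.0 kcal/mol, are about the same. For the gap itself the calculation finds that the barrier in electronic energy above the minimum at the reactant end of the path at ωB97M-V/def2-TZVP//B3LYP-D3(BJ)/def2-SVP in the gas phase of path 2 and that of path 1 lie 0.0 kcal/mol apart, which counts as about the same. What the closure costs from end to end is the remaining question, and here the reaction energy in electronic energy between the minima at the two ends of the path at ωB97M-V/def2-TZVP//B3LYP-D3(BJ)/def2-SVP in the gas phase on path 1, 56.0 kcal/mol, and that on path 2, 56.0 kcal/mol, are about the same. As for a choice at the fork, there is none to make, since path 1 and path 2 are the same reaction.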